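Exam question: how high is the barrier of the step below, given that one saddle point can be quoted as several different numbers?

The ring in which the bonds change holds six reacting atoms, and the labels of `Br[C:5]([CH:7]=[CH2:1])=[CH2:6].c1cc(C[CH:9]=[O:4])ccn1>>Br[C:5]1=[CH:7][CH2:1][O:4][C@H:9](Cc2ccncc2)[CH2:6]1` let us walk round it: C5, C7, C1, O4, C9, C6. As drawn, from left to right, this step is a hetero-Diels-Alder reaction of a diene with a heterodienophile. In the diene `[CH2:1]=[CH:7][C:5](=[CH2:6])Br`, C5 carries the bromine, and C6 and C1 are the two methylene ends. In `[O:4]=[CH:9]Cc1ccncc1`, C9 and O4 are the carbon and oxygen of the aldehyde group, and a methylene group links C9 to the pyridine ring. Two new bonds form, C6-C9 and C1-O4. C6-C5, C7-C1 and C9-O4 each drop to a single bond, and C5-C7 rises to a double bond. The product `Br[C:5]1=[CH:7][CH2:1][O:4][C@H:9](Cc2ccncc2)[CH2:6]1` keeps the bromine on C5 and the pyridine-bearing group on C9. The transition state has the endo shape.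

Three questions are open. How high is the saddle point above the separated molecules? What number does each kind of energy give for it? What number does each level of theory give for it?

Unless the sentence names something else, read every energy as electronic energy at ωB97M-V/def2-TZVP on geometries from B3LYP-D3(BJ)/def2-SVP in the gas phase and every barrier as measured from the separated molecules. For this saddle point the calculation finds a barrier that comes to 23.1 kcal/mol in electronic energy above the separated molecules at ωB97M-V/def2-TZVP//B3LYP-D3(BJ)/def2-SVP in the gas phase.

Now the kinds of energy, one at a time, starting from that bare electronic energy. With the zero-point term comes a barrier that comes to 25.2 kcal/mol in electronic energy with zero-point energy above the separated molecules at ωB97M-V/def2-TZVP//B3LYP-D3(BJ)/def2-SVP in the gas phase. The enthalpy of activation is the difference in enthalpy between the transition state and the separated molecules, the heat taken up on reaching the saddle point at constant pressure. For this step that quantity appears as a barrier that comes to 24.2 kcal/mol in enthalpy above the separated molecules at ωB97M-V/def2-TZVP//B3LYP-D3(BJ)/def2-SVP in the gas phase. The next kind is free energy, and its harmonic form yields a barrier that comes to 39.4 kcal/mol in free energy (harmonic, 1 atm) above the separated molecules at ωB97M-V/def2-TZVP//B3LYP-D3(BJ)/def2-SVP in the gas phase. Treating the low modes after Grimme yields a barrier that comes to 39.9 kcal/mol in free energy (low modes after Grimme, 1 atm) above the separated molecules at ωB97M-V/def2-TZVP//B3LYP-D3(BJ)/def2-SVP in the gas phase. The standard state is the remaining choice. The harmonic form then stands at a barrier that comes to 37.5 kcal/mol in free energy (harmonic, 1 M) above the separated molecules at ωB97M-V/def2-TZVP//B3LYP-D3(BJ)/def2-SVP in the gas phase. The Grimme treatment stands at a barrier that comes to 38.0 kcal/mol in free energy (low modes after Grimme, 1 M) above the separated molecules at ωB97M-V/def2-TZVP//B3LYP-D3(BJ)/def2-SVP in the gas phase.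

What happens when the geometries stay and only the level of theory changes? In the calculation, one set of structures, the saddle point and the minima on both sides as optimised at B3LYP-D3(BJ)/def2-SVP, gives a barrier in electronic energy above the separated molecules in the gas phase of 16.9 kcal/mol at B3LYP-D3(BJ)/def2-SVP, 19.6 kcal/mol at M06-2X/6-31G(d), 18.0 kcal/mol at PBE0-D3(BJ)/def2-TZVP, 23.9 kcal/mol at ωB97X-D/def2-TZVP and 23.1 kcal/mol at ωB97M-V/def2-TZVP. Each of the other levels can also be set beside the level of the geometry. Taking these one at a time, set against B3LYP-D3(BJ)/def2-SVP, M06-2X/6-31G(d)//B3LYP-D3(BJ)/def2-SVP raises the barrier, counted from the separated molecules, by 2.7 kcal/mol; both barriers are in electronic energy in the gas phase. In the same way, set against B3LYP-D3(BJ)/def2-SVP, PBE0-D3(BJ)/def2-TZVP//B3LYP-D3(BJ)/def2-SVP raises the barrier, counted from the separated molecules, by 1.1 kcal/mol; both barriers are in electronic energy in the gas phase. Likewise, set against B3LYP-D3(BJ)/def2-SVP, ωB97X-D/def2-TZVP//B3LYP-D3(BJ)/def2-SVP raises the barrier, counted from the separated molecules, by 7.0 kcal/mol; both barriers are in electronic energy in the gas phase.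

Where does the step lead once the ring has closed? The path ends with a reaction energy of -24.0 kcal/mol in electronic energy between the minima at the two ends of the path at B3LYP-D3(BJ)/def2-SVP in the gas phase. The calculation also gives a reaction energy of -25.6 kcal/mol in electronic energy between the minima at the two ends of the path at ωB97M-V/def2-TZVP//B3LYP-D3(BJ)/def2-SVP in the gas phase.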